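The question asks which bonds change in the step `O=[C:9]=[CH2:4].FC[C:3]#[CH:7]>>O=[C:9]1[CH2:4][CH:7]=[C:3]1CF` and what separates its two sides. In `[CH2:4]=[C:9]=O`, the ketene, C9 bears the oxygen and is doubly bonded to the methylene end C4. In `[CH:7]#[C:3]CF`, the alkyne, C3 bears the fluoromethyl group and the terminal carbon C7 bears a hydrogen. The step drawn here, read from left to right, is a [2+2] cycloaddition of a ketene with an alkyne to a cyclobutenone. Two bonds form: C4-C7 joins the methylene end of the ketene to the terminal alkyne carbon, and C9-C3 joins the carbon that bears the oxygen to the alkyne carbon that bears the fluoromethyl group. C4-C9 drops to a single bond, and C3-C7 drops from a triple bond to a double bond. No bond is lost outright as drawn. The product `O=C1CC=C1CF` holds a four-membered ring. A single level serves throughout, B3LYP-D3(BJ)/def2-SVP in the gas phase, for geometries and harmonic frequencies too; throughout this class two molecules become one; both reaction energies are taken between the separate, relaxed molecules of the two sides, the reactant side's energy being taken off the product side's; free energies are for ideal gases at 298.15 K, each species at 1 atm. For this step the calculation gives a reaction energy of -43.1 kcal/mol in electronic energy and of -26.6 kcal/mol in free energy: its correction is +16.5 kcal/mol. By itself the entropy term is +12.7 kcal/mol: of two molecules' translation and rotation only one molecule's is left in the product; zero-point energy and thermal enthalpy make up the other +3.8 kcal/mol of the correction. For the 22,021 computed steps of whatever class in which two molecules become one, the largest with 28 non-hydrogen atoms, the middle one of the corrections is +18.1 kcal/mol; four in five stay between +16.1 kcal/mol and +19.7 kcal/mol; without a class to go by, the estimate is the electronic reaction energy plus 18.1 kcal/mol, give or take 2.0 kcal/mol. That margin comes from the classes counted, most of them cycloadditions, and does not hold for every class: many steps that join two molecules add only about 15 kcal/mol. Narrowed to this class (76 counted steps) the median correction is +15.9 kcal/mol and four in five fall between +15.0 kcal/mol and +17.3 kcal/mol; the step told here stands inside that range. Knowing the class sharpens the estimate: add 15.9 kcal/mol to the electronic reaction energy of a further step to reach the one in free energy, margin 1.4 kcal/mol, that range's farthest reach from its median; it is the correction's spread that the margin measures: how accurate the reaction energy is at this level is another matter. For this step the count of molecules alone leads to -25.0 kcal/mol, the calculation to -26.6 kcal/mol: a gap of 1.6 kcal/mol, inside the count's margin of 2.0 kcal/mol. Worked with the class's median, -43.1 kcal/mol plus 15.9 kcal/mol comes to -27.2 kcal/mol, 0.6 kcal/mol from the computed -26.6 kcal/mol, inside the class's margin of 1.4 kcal/mol; on this step the class's rule is the closer of the two.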